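Note to self on this one. Reading the groups straight off the drawing, `C[C@:9]1([CH:5]=O)[CH:8]=[CH:3][CH:1]=[C:6]1C1CC1>>C[C:9]1=[C:6](C2CC2)[CH:1]=[CH:3][C@@H:8]1[CH:5]=O`, C9 is the one saturated ring carbon: it bears a methyl group and a formyl group, whose carbon is C5, and its ring neighbours are C8 and C6. C6 bears a cyclopropyl group and no hydrogen, while C8 bears one hydrogen and no other substituent. As drawn, from left to right, this step is a [1,5]-sigmatropic shift of an acyl group around a cyclopentadiene ring.

The reactant is a cyclopentadiene, a five-membered carbon ring made of C9, C8, C3, C1 and C6. Its two ring double bonds are C8-C3 and C1-C6, joined by the single bond C3-C1. C3 and C1 each bear one hydrogen. C9 is a stereocentre as drawn, with four different groups on it.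

Now the bonds. C5-C9 breaks and C5-C8 forms, so the formyl group changes its ring carbon and ends up on the neighbour of C9. That is the whole change at C5: it holds on to its oxygen and its hydrogen, and the carbon-oxygen double bond is drawn the same on both sides. Around the ring, C8-C3 drops to a single bond, C3-C1 rises to a double bond, C1-C6 drops to a single bond and C9-C6 rises to a double bond. The fifth ring bond is drawn single on both sides. No hydrogen changes its carbon, the methyl group stays on C9 and the cyclopropyl group stays on C6, so reactant and product are isomers.

What is new in the product, `C[C:9]1=[C:6](C2CC2)[CH:1]=[CH:3][C@@H:8]1[CH:5]=O`: C8 is now the saturated ring carbon and the stereocentre, bearing the formyl group and its one hydrogen, and the methyl and cyclopropyl groups now sit on the two ends of one ring double bond.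

B3LYP-D3(BJ)/def2-SVP for energies, geometries and harmonic frequencies alike, an ideal gas at 298.15 K and 1 atm; in this class one molecule passes through the saddle point, and barriers count from the reactant at its lowest located minimum. A Gibbs free energy of activation adds to the electronic barrier the changes in zero-point energy, thermal enthalpy and, times minus the temperature, entropy. This reaction's barrier: 14.4 kcal/mol in electronic energy, 14.1 kcal/mol in free energy; the correction is -0.3 kcal/mol. In the 145 reactions counted for this class the median correction is -0.6 kcal/mol, four in five from -1.4 kcal/mol to +0.1 kcal/mol; here it lies inside that range. Among these reactions a correction of -0.6 kcal/mol brought the electronic barrier to the one in free energy, within a margin of 0.8 kcal/mol, in at least four cases in five. For this reaction the median correction gives 13.8 kcal/mol, the computed barrier 14.1 kcal/mol: a gap of 0.3 kcal/mol, inside the margin.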